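Which bonds have to be made and broken, and between which labelled atoms, in this reaction: `CO[c:6]1[cH:2][cH:1]o[cH:9]1.c1csc([CH:5]=[O:3])c1>>CO[C:6]1=[CH:2][C@@H:1]2O[C@H:9]1[O:3][C@@H:5]2c1cccs1`? As drawn, from left to right, this step is a hetero-Diels-Alder reaction of a diene with a heterodienophile. Two bonds are made, C1-C5 and C9-O3. What of breaking? As drawn, no bond breaks outright: C2-C6 rises to a double bond, and C1-C2, C6-C9 and C5-O3 each drop to a single bond.

Now look at the partners. The diene is a furan, a five-membered ring of one oxygen and the four carbons C1, C2, C6 and C9, with its double bonds drawn at C1-C2 and C6-C9. C1 and C9 are the two carbons bonded to the ring oxygen, each carries one hydrogen, and they are the ends of the diene. What stands on the inner carbons? C2 carries a hydrogen and C6 carries a methoxy group, and C6 is the direct neighbour of C9.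

The heterodienophile is an aldehyde with its carbon-oxygen double bond at C5-O3. C5 carries one hydrogen and a thiophene ring, joined through the ring carbon next to sulfur. O3 carries nothing further. The carbon end, C5, bonds to C1, and O3 bonds to C9, the diene end next to the methoxy-bearing carbon. At the saddle point the reacting atoms form a ring of six atoms, and this transition state is endo.

What is new in the product? A six-membered ring of C1, C2, C6, C9, O3 and C5, with the furan oxygen now a bridge between C1 and C9. C9 now bears two oxygens, and the methoxy group stands on the new double bond at C6.

Both barriers are electronic energies in the gas phase, counted from the separated molecules, on geometries from B3LYP-D3(BJ)/def2-SVP. This step's barrier reads 27.8 kcal/mol at M06-2X/def2-TZVP and 26.4 kcal/mol at ωB97M-V/def2-TZVP, a move by -1.4 kcal/mol. The 638 steps of its class computed alike show -0.2 kcal/mol in the median for that change, eight of ten between -1.2 kcal/mol and +0.8 kcal/mol: this step lies under the lower end of that span. Between M06-2X/def2-TZVP and ωB97M-V/def2-TZVP the class's median move is small, -0.2 kcal/mol: on a next step of this class computed alike it is the allowance that counts: 1.0 kcal/mol around the barrier at M06-2X/def2-TZVP with the median added, as in eight of ten or more of these steps. For this step the sum did not come within the allowance: 27.6 kcal/mol, 1.2 kcal/mol from its barrier at ωB97M-V/def2-TZVP; taken as it is, the barrier at M06-2X/def2-TZVP misses that at ωB97M-V/def2-TZVP by 1.4 kcal/mol; this step is itself among the 638 steps counted.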